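Hydrogen atoms alone sit on the two end carbons of the dipole, and a para-fluorobenzyl group sits on the inner carbon of the alkyne: `[CH2:7]=[NH+:2][CH2-:1].Fc1ccc(C[C:8]#[CH:3])cc1>>Fc1ccc(C[C:8]2=[CH:3][CH2:7][NH:2][CH2:1]2)cc1`. The step drawn here, read from left to right, is a 1,3-dipolar cycloaddition of an azomethine ylide to an alkyne. The ylide is a chain of three atoms. C7 is a methylene carbon double-bonded to N2, N2 carries one hydrogen and the formal positive charge, and C1 is a methylene carbon with the formal negative charge. In the alkyne, the triple bond joins C3 and C8. C3 is the terminal carbon and bears one hydrogen, while the benzyl methylene links C8 to a phenyl ring with fluorine at its para position. The product is a single neutral molecule built on a five-membered ring of C1, N2, C7, C3 and C8. Two bonds are new on the product side: C7-C3 joins one end of the ylide to the terminal alkyne carbon, and C1-C8 joins the other end to the substituted alkyne carbon. C7-N2 drops to a single bond, and the formal charges are gone from N2 and C1. The triple bond C3-C8 is also gone, and a double bond between the same two atoms stands in the ring. Both levels are run on one set of geometries, from B3LYP-D3(BJ)/def2-SVP; the comparison is of electronic energies in the gas phase; each reaction energy is taken between the separate, relaxed molecules of the two sides. This step's reaction energy reads -78.0 kcal/mol at B3LYP/def2-SVP and -84.3 kcal/mol at B3LYP-D3(BJ)/def2-SVP: a shift of -6.3 kcal/mol. Among the 482 steps counted for this class, shifts run from -9.2 kcal/mol to -6.0 kcal/mol in eight cases of ten, with a median of -7.4 kcal/mol; this step is among those counted and lies inside that span. For a further step in this class, take 7.4 kcal/mol off its reaction energy at B3LYP/def2-SVP to estimate the one at B3LYP-D3(BJ)/def2-SVP, usually to within 1.8 kcal/mol, that span's farthest reach from its median; such a margin covers the move from one level to the other and says nothing of the error left at the second. Worked on this step, -78.0 kcal/mol less 7.4 kcal/mol makes -85.4 kcal/mol; at B3LYP-D3(BJ)/def2-SVP the calculation gives -84.3 kcal/mol, 1.1 kcal/mol away, inside the margin.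

How often such an estimate holds was counted on some computed cases of the class; for further cases it may hold less often.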